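`O=C(C(F)(F)F)/[CH:5]=[S+:9]/[O-:2].FC(F)(F)OC[C:7]#[CH:1]`

A ring of five atoms, C5, S9, O2, C1 and C7, is where the bonds change in the step `O=C(C(F)(F)F)/[CH:5]=[S+:9]/[O-:2].FC(F)(F)OC[C:7]#[CH:1]>>O=C(C(F)(F)F)[C@@H:5]1[S:9][O:2][CH:1]=[C:7]1COC(F)(F)F`. The step drawn here, read from left to right, is a 1,3-dipolar cycloaddition of a sulfine (a thiocarbonyl oxide) to an alkyne. This sulfine has two forms, and this step starts from the one with the larger group on carbon across from the oxygen; its barrier and reaction energy count from that form alone. In the sulfine `O=C(/[CH:5]=[S+:9]/[O-:2])C(F)(F)F`, C5 carries one hydrogen and a carbonyl group that bears a trifluoromethyl group; C5 is doubly bonded to S9, which holds a formal positive charge and is joined to O2, which holds a formal negative charge. In the alkyne `[CH:1]#[C:7]COC(F)(F)F`, C7 carries a methylene group with a trifluoromethoxy group on it, C1 carries one hydrogen, and the two carbons are joined by a triple bond. Two bonds form between these partners: C5-C7 and O2-C1. C5-S9 drops to a single bond, and C7-C1 drops to a double bond. The transition state is s-cis: the oxygen of the non-reacting carbonyl group on C5 lies on the same side of its bond to C5 as the double bond C5-S9. How high does this saddle point stand above the separated molecules? What becomes of that height when the vibrations, the thermal terms and the standard state enter? And what do other levels of theory give on the same geometries?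

What follows is electronic energy at ωB97M-V/def2-TZVP on geometries from B3LYP-D3(BJ)/def2-SVP in the gas phase, with each barrier counted from the separated molecules, wherever nothing else is named. The calculation assigns the step a barrier that comes to 19.9 kcal/mol in electronic energy above the separated molecules at ωB97M-V/def2-TZVP//B3LYP-D3(BJ)/def2-SVP in the gas phase. The vibrational zero point comes in next and gives the step a barrier that comes to 21.1 kcal/mol in electronic energy with zero-point energy above the separated molecules at ωB97M-V/def2-TZVP//B3LYP-D3(BJ)/def2-SVP in the gas phase. The thermal terms then give it a barrier that comes to 20.4 kcal/mol in enthalpy above the separated molecules at ωB97M-V/def2-TZVP//B3LYP-D3(BJ)/def2-SVP in the gas phase. The free energy of activation is the Gibbs energy of the saddle point minus that of the separated molecules in their standard state, the quantity that transition-state theory places in the exponent of the rate constant. The harmonic vibrational treatment gives the step a barrier that comes to 35.8 kcal/mol in free energy (harmonic, 1 atm) above the separated molecules at ωB97M-V/def2-TZVP//B3LYP-D3(BJ)/def2-SVP in the gas phase. A separate treatment of the low modes leaves it with a barrier that comes to 36.2 kcal/mol in free energy (low modes after Grimme, 1 atm) above the separated molecules at ωB97M-V/def2-TZVP//B3LYP-D3(BJ)/def2-SVP in the gas phase. The standard state comes next, and the harmonic value becomes a barrier that comes to 33.9 kcal/mol in free energy (harmonic, 1 M) above the separated molecules at ωB97M-V/def2-TZVP//B3LYP-D3(BJ)/def2-SVP in the gas phase. The low-mode value becomes a barrier that comes to 34.3 kcal/mol in free energy (low modes after Grimme, 1 M) above the separated molecules at ωB97M-V/def2-TZVP//B3LYP-D3(BJ)/def2-SVP in the gas phase.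

Turning to the level of theory, one set of structures, the saddle point and the minima on both sides as optimised at B3LYP-D3(BJ)/def2-SVP, gives a barrier in electronic energy above the separated molecules in the gas phase of 7.5 kcal/mol at B3LYP-D3(BJ)/def2-SVP, 17.2 kcal/mol at B3LYP/6-31G(d), 12.9 kcal/mol at M06-2X/6-311+G(d,p), 10.4 kcal/mol at M06-2X/6-31G(d) and 19.9 kcal/mol at ωB97M-V/def2-TZVP. Each of these can also be read as a step away from the level of the geometry. In the first such comparison, going from B3LYP-D3(BJ)/def2-SVP to B3LYP/6-31G(d)//B3LYP-D3(BJ)/def2-SVP, in electronic energy in the gas phase, raises the barrier, counted from the separated molecules, by 9.7 kcal/mol. In the second, going from B3LYP-D3(BJ)/def2-SVP to M06-2X/6-311+G(d,p)//B3LYP-D3(BJ)/def2-SVP, in electronic energy in the gas phase, raises the barrier, counted from the separated molecules, by 5.4 kcal/mol. In the third, going from B3LYP-D3(BJ)/def2-SVP to M06-2X/6-31G(d)//B3LYP-D3(BJ)/def2-SVP, in electronic energy in the gas phase, raises the barrier, counted from the separated molecules, by 2.9 kcal/mol.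

The path ends in `O=C([C@@H:5]1[S:9][O:2][CH:1]=[C:7]1COC(F)(F)F)C(F)(F)F`, a five-membered ring of C5, S9, O2, C1 and C7 that keeps a double bond between C1 and C7. The step has a reaction energy of -55.4 kcal/mol in electronic energy between the minima at the two ends of the path at B3LYP-D3(BJ)/def2-SVP in the gas phase. It also has a reaction energy of -47.6 kcal/mol in electronic energy between the minima at the two ends of the path at ωB97M-V/def2-TZVP//B3LYP-D3(BJ)/def2-SVP in the gas phase.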